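In `CN(C)C(=O)[C:3](C)=[CH2:5]`, the dimethylamide of methacrylic acid, C3 carries a methyl group and the dimethylamide group, which is joined to C3 through its carbonyl carbon. C5 is a methylene end with two hydrogens, and a double bond joins it to C3. So one end of this double bond holds both substituents and the other end holds none.

The partner, `[CH:6]#[N+:1][NH-:8]`, is a chain of three atoms: carbon, nitrogen, nitrogen. C6 at one end carries one hydrogen and is drawn with a triple bond to N1. N1 in the middle has no hydrogen and bears the formal positive charge. N8 at the other end carries one hydrogen and bears the formal negative charge. Those two hydrogens are all that sits on the chain.

The whole change is `[CH:6]#[N+:1][NH-:8].CN(C)C(=O)[C:3](C)=[CH2:5]>>CN(C)C(=O)[C@:3]1(C)[CH:6]=[N:1][NH:8][CH2:5]1`. Two bonds form: C6-C3 joins the carbon end of the chain to the substituted carbon of the double bond, and N8-C5 joins the nitrogen end to the methylene carbon. In the same step, C3-C5 drops to a single bond. C6-N1 is drawn as a triple bond in the chain and as a double bond in the product. At the transition state, the reacting atoms form a ring of five atoms.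

The product is `CN(C)C(=O)[C@:3]1(C)[CH:6]=[N:1][NH:8][CH2:5]1`, a five-membered ring with two nitrogens side by side and no formal charges. Going round from C3, the ring runs through C6, N1, N8 and C5 and back to C3. C6 keeps its hydrogen and N8 keeps its N-H bond. C5 is now a ring methylene between N8 and C3. C3 still holds the methyl group and the dimethylamide group, and with C6 and C5 it has four different neighbours and no hydrogen.

For this reaction's class there is a card, counted over 33 reactions that we computed ourselves; as drawn, each is a 1,3-dipolar cycloaddition of a nitrile imine to an alkene, and each has a path that joins its two ends; all of them are computed here along the path that bonds the substituted carbon of the alkene to the carbon end of the dipole, and pair a nitrile imine with a 1,1-disubstituted alkene, allene, a doubly activated cyclic alkene or a doubly activated open-chain alkene. At ωB97M-V/def2-TZVP//B3LYP-D3(BJ)/def2-SVP in the gas phase, all energies are electronic; a barrier counts from the separated molecules. The card's median barrier is 7.8 kcal/mol, and eight of ten of its barriers lie between 3.4 kcal/mol and 11.7 kcal/mol. With each member left out in turn, the median of the others misses its barrier by 3.2 kcal/mol on the mean and comes within two kcal/mol for 39% of them. For this reaction the estimate, the median of the other members, is 7.9 kcal/mol. Computed for this reaction itself, the barrier is 7.8 kcal/mol. That lies inside the span of the card's middle eight tenths. The estimate is 0.1 kcal/mol too high; this miss is smaller than the card's mean error, 3.2 kcal/mol. At the saddle point, C6-C3: between 2.29 Å and 2.45 Å in eight of ten of the card's reactions, 2.35 Å by the card's estimate, 2.32 Å in the calculation; N8-C5: between 2.18 Å and 2.43 Å in eight of ten of the card's reactions, 2.36 Å by the card's estimate, 2.40 Å in the calculation. As judged by how far its bonds have changed, the saddle point is early.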